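On seeing `OC[C@H:6]([O:5][CH:2]=[CH2:4])[CH:7]=[CH2:9]` and `OC/[CH:6]=[CH:7]/[CH2:9][CH2:4][CH:2]=[O:5]`, the forecaster thought of a sigmatropic shift across an allyl vinyl ether. As drawn, O5-C6 breaks and C4-C9 forms. C2-O5 rises to a double bond and C6-C7 rises to a double bond. C4-C2 drops to a single bond and C7-C9 drops to a single bond. The reacting atoms C4, C2, O5, C6, C7 and C9 form a ring of six atoms at the transition state, and the shape asked about is the boat.

The forecaster reasoned that a boat should lie above the corresponding chair, since eclipsing along the two changing bonds and a repulsion between the non-bonding ends would cost energy. The forecaster argued that the hydroxymethyl group on C6 would act like an alkyl group, and that it would stabilise positive character developing at that carbon. It reasoned that this should weaken the bond to oxygen somewhat and give back a part of the boat's penalty. The hydroxyl group itself was expected to stay a spectator. The vinyl ether end carries no substituent, and the forecaster thought that no help would come from that side. The barrier was therefore guessed by starting from a value for an unsubstituted chair, adding the expected cost of the boat and subtracting the expected effect of the group on C6.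

For the geometry, the forecaster pictured the two changing bonds at partial lengths of the usual kind for such a shift. It reasoned that the alkyl-like group on C6 should stretch the breaking bond a little. As to position along the path, the forecaster concluded that the transition state would be central.

The optimised saddle point is characterised by a single imaginary frequency of 352i cm-1. Within that mode, C4-C9 makes up 49% of the stretching of the two forming and breaking bonds in the imaginary mode, and O5-C6 makes up 51% of the stretching of the two forming and breaking bonds in the imaginary mode. The carbon-carbon contact comes out as C4-C9 measuring 2.50 Å at the transition state, against C4-C9 measuring 1.56 Å at the product end of the path. The blind forecast of 2.20 Å for C4-C9 at the transition state came out 0.30 Å too short. The carbon-oxygen bond starts with O5-C6 measuring 1.43 Å at the reactant end of the path and is found as O5-C6 measuring 2.03 Å at the transition state. On this second distance, the forecast of 1.92 Å for O5-C6 came out 0.11 Å too short, which counts as a hit.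

How far each bond has changed is a question for the bond orders; bond orders are Wiberg bond orders in the IAO basis and charges are IAO charges, at B3LYP-D3(BJ)/def2-SVP. The two bonds that form and break show a bond order of 0.26 for C4-C9 at the transition state and a bond order of 0.34 for O5-C6. Around the rest of the ring the calculation finds a bond order of 1.39 for C2-O5 and a bond order of 1.38 for C6-C7, and then a bond order of 1.54 for C4-C2 and a bond order of 1.57 for C7-C9. Expressed as progress, C4-C9 stands at 27% of its change in bond order, while O5-C6 stands at 63% of its change in bond order. At the transition state, C4-C9 is less advanced than O5-C6. The analysis also yields a synchronicity of 0.59 at the transition state, and the path runs in one stage. The charges may be followed at the two ends of the breaking bond. O5 carries a charge of -0.34 e on O5 at the reactant end of the path and a charge of -0.46 e on O5 at the transition state. C6 carries a charge of 0.08 e on C6 at the reactant end of the path and a charge of 0.01 e on C6 at the transition state. By these charges, the forecaster's guess that positive character would develop at C6 does not hold. For the two bonds as a pair, on average the two forming and breaking bonds stand at 45% of their change in bond order. Regarding the place of the saddle point along the path, the blind forecast that the transition state would be central holds: the transition state is central.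

The energies remain, and their convention needs stating: barriers are counted from the minimum at the reactant end of the path; unless something else is named they are given in electronic energy, in the gas phase, at ωB97M-V/def2-TZVP//B3LYP-D3(BJ)/def2-SVP. The rearrangement has a reaction energy of -12.3 kcal/mol in electronic energy between the minima at the two ends of the path at ωB97M-V/def2-TZVP//B3LYP-D3(BJ)/def2-SVP in the gas phase. The boat pathway of this substrate has a barrier in electronic energy above the minimum at the reactant end of the path at ωB97M-V/def2-TZVP//B3LYP-D3(BJ)/def2-SVP in the gas phase that comes to 35.0 kcal/mol. For this quantity, the blind forecast of 33.0 kcal/mol for the barrier in electronic energy above the minimum at the reactant end of the path at ωB97M-V/def2-TZVP//B3LYP-D3(BJ)/def2-SVP in the gas phase came out 2.0 kcal/mol too low, which counts as a hit.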